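Start with what you can read off the drawing, `C[B:9](C)[C:7](C)(C)[C:4](C#N)=[O:5]`. C7 carries two methyl groups and the dimethylboryl group at B9, and C7 is bonded to the carbonyl carbon C4, which also holds a cyano group. The second member, `C[B:9](C)[C:7](C)(C)[C:4](c1ccncc1)=[O:5]`, has a 4-pyridyl ring on C4 in that place, and everything else is the same.

What happens to these atoms? Here is the step for the cyano member: `C[B:9](C)[C:7](C)(C)[C:4](C#N)=[O:5]>>C[B:9](C)[O:5][C:4](C#N)=[C:7](C)C`. B9-O5 forms and B9-C7 breaks, C4-O5 drops to a single bond and C7-C4 rises to a double bond. The 4-pyridyl member does the same. So where does the change sit? The group that varies stands on C4, and C4 is the direct neighbour of both atoms that exchange boron, O5 and C7.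

What would you guess from the structures alone? The forecaster reasoned that the barrier would hang mainly on how readily O5 could donate a lone pair into the empty orbital on boron. It reasoned that the cyano group on C4 would drain density from O5 and leave a poorer donor. It expected the 4-pyridyl ring to leave O5 a fair base. The forecaster concluded that the 4-pyridyl member would reach the transition state more easily and that the cyano member would pay a penalty. It guessed a size for that gap too.

The setting, unless another is named: electronic energy, ωB97M-V/def2-TZVP//B3LYP-D3(BJ)/def2-SVP, the gas phase, with a barrier measured from the reactant at its lowest located minimum. The blind forecast that the 4-pyridyl member would have the lower barrier holds: the barrier in electronic energy above the reactant at its lowest located minimum at ωB97M-V/def2-TZVP//B3LYP-D3(BJ)/def2-SVP in the gas phase for the 4-pyridyl member, 9.9 kcal/mol, is lower than that for the cyano member, 15.2 kcal/mol. On the size of the gap, the blind forecast of 2.5 kcal/mol for the gap by which the 4-pyridyl member would lie below the other, both barriers taken in electronic energy above the reactant at its lowest located minimum at ωB97M-V/def2-TZVP//B3LYP-D3(BJ)/def2-SVP in the gas phase, came out 2.8 kcal/mol too small. The barrier in electronic energy above the reactant at its lowest located minimum at ωB97M-V/def2-TZVP//B3LYP-D3(BJ)/def2-SVP in the gas phase of the cyano member lies 5.3 kcal/mol above that of the 4-pyridyl member.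

Now you go to the two transition states. Bond orders are Wiberg bond orders in the IAO basis, at B3LYP-D3(BJ)/def2-SVP. Which bond do you ask about now? Take the bond forming at O5, the neighbour of C4. B9-O5 at the transition state of the cyano member, 1.62 Å, is longer than that bond at the transition state of the 4-pyridyl member, 1.57 Å, and the share of its change in bond order that B9-O5 has made at the transition state of the 4-pyridyl member, 48%, is smaller than that at the transition state of the cyano member, 56%.

Then comes the bond breaking at C7, the other neighbour of C4. B9-C7 at the transition state of the cyano member, 1.86 Å, is shorter than that bond at the transition state of the 4-pyridyl member, 1.90 Å, while the share of its change in bond order that B9-C7 has made at the transition state of the 4-pyridyl member, 41%, and that at the transition state of the cyano member, 39%, are about the same. Within the cyano member, B9-O5 is further along than B9-C7 at the transition state of the cyano member. And the position of the saddle point on the path? The transition state is central in both members.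

Where does the step end? The reaction energy in electronic energy between the reactant and the product, each at its lowest located minimum at ωB97M-V/def2-TZVP//B3LYP-D3(BJ)/def2-SVP in the gas phase for the 4-pyridyl member, -21.8 kcal/mol, is higher than that for the cyano member, -27.5 kcal/mol.

What of the barriers from the method behind the geometries? The barrier in electronic energy above the reactant at its lowest located minimum at B3LYP-D3(BJ)/def2-SVP in the gas phase for the 4-pyridyl member, 10.2 kcal/mol, is lower than that for the cyano member, 14.7 kcal/mol.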